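The bonds to be made and broken are read from the reaction as drawn, `C[Si](C)(C)C[N+:4]([CH-:8][CH:1]=[CH2:6])=[CH2:3]>>C[Si](C)(C)C[N:4]1[CH:8]=[CH:1][CH2:6][CH2:3]1`. The step drawn here, read from left to right, is a 1,5-electrocyclisation of a C-vinyl azomethine ylide. The one bond that forms is C3-C6, joining two methylene ends, and no bond breaks outright. The reactant is an overall neutral open chain with two formal charges, positive on N4 and negative on C8. N4 has a double bond to C3, a single bond to C8 and a single bond to the methylene carbon of the trimethylsilylmethyl group. C8 bears one hydrogen and is joined to C1, which bears one hydrogen and has a double bond to C6. The product is neutral and carries no formal charges. In it the new C3-C6 bond closes a five-membered ring of N4, C8, C1, C6 and C3. N4-C3 drops to a single bond, and C1-C6 drops to a single bond as well. C8-C1 rises to a double bond, the only double bond of the ring. N4 is then an amine nitrogen with three single bonds to carbon, and C3 and C6 are adjacent ring methylene carbons. Electronic energies in the gas phase are used throughout; the geometries come from B3LYP-D3(BJ)/def2-SVP and stay the same at both levels; by reaction energy is meant the difference between the reactant and the product, each at its lowest located minimum. For this step the calculation gives a reaction energy of -33.0 kcal/mol at B3LYP-D3(BJ)/def2-SVP and of -40.3 kcal/mol at ωB97M-V/def2-TZVP, a shift of -7.3 kcal/mol. In this class, with 124 steps counted, the median shift is -6.4 kcal/mol and eight of ten fall between -8.1 kcal/mol and -3.9 kcal/mol; this step, one of those counted, lies inside that span. On a further step of the class, take 6.4 kcal/mol off the value at B3LYP-D3(BJ)/def2-SVP, and the result estimates that step's reaction energy at ωB97M-V/def2-TZVP, usually to within 2.5 kcal/mol, that span's farthest reach from its median; the margin is on the shift between the two levels alone, not on how accurate either level is. Worked on this step, -33.0 kcal/mol less 6.4 kcal/mol makes -39.4 kcal/mol, where ωB97M-V/def2-TZVP gives -40.3 kcal/mol; the two values lie 0.9 kcal/mol apart, inside the margin.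

How often such an estimate holds was counted on some computed cases of the class; for further cases it may hold less often.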